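In the reaction `O=[N+]([O-])c1ccc([C:1]#[N+:8][CH2-:9])cc1.C=[C:4]=[CH2:2]>>C=[C:4]1[C:1](c2ccc([N+](=O)[O-])cc2)=[N:8][CH2:9][CH2:2]1`, an aryl ring with a para nitro group sits on C1, which is triply bound to the positively charged N8, and N8 carries the negatively charged methylene carbon C9. The other molecule is allene, with C4 as its central carbon and C2 as one of its end carbons. Two bonds form, C1-C4 and C9-C2, while C4-C2 drops to a single bond and C1-N8 drops to a double bond. The product `C=[C:4]1[CH2:2][CH2:9][N:8]=[C:1]1c1ccc([N+](=O)[O-])cc1` holds a five-membered ring with one nitrogen, and a methylene group stays outside the ring on C4.

The step drawn here, read from left to right, is a 1,3-dipolar cycloaddition of a nitrile ylide to an alkene.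

The forecaster pictured the ylide as an electron-rich dipole that would react through its filled orbital with the empty orbital of the allene. It reasoned that the nitro group would delocalize the dipole and dampen its reactivity. The gap to the allene should widen with no electron-withdrawing group on that partner. The forecaster expected a barrier above that of a dipole paired with an activated alkene and below those of less reactive dipoles. The forecaster reasoned that two new sigma bonds would replace one pi bond of the allene and the weak dipolar bonding of the ylide. It expected a reaction that runs downhill.

Here the level is ωB97M-V/def2-TZVP//B3LYP-D3(BJ)/def2-SVP in the gas phase, energies are told in electronic energy and a barrier is measured from the separated molecules, save where something else is named. Concerning the barrier, the blind forecast of 11.0 kcal/mol for the barrier in electronic energy above the separated molecules at ωB97M-V/def2-TZVP//B3LYP-D3(BJ)/def2-SVP in the gas phase turned out 3.1 kcal/mol too high. The calculation arrives at a barrier that comes to 7.9 kcal/mol above the separated molecules, in electronic energy at ωB97M-V/def2-TZVP//B3LYP-D3(BJ)/def2-SVP in the gas phase. With zero-point energy included, the step has a barrier that comes to 9.3 kcal/mol above the separated molecules, in electronic energy with zero-point energy at ωB97M-V/def2-TZVP//B3LYP-D3(BJ)/def2-SVP in the gas phase. Enthalpy brings a barrier that comes to 8.7 kcal/mol above the separated molecules, in enthalpy at ωB97M-V/def2-TZVP//B3LYP-D3(BJ)/def2-SVP in the gas phase. The harmonic free energy yields a barrier that comes to 20.6 kcal/mol above the separated molecules, in free energy (harmonic, 1 atm) at ωB97M-V/def2-TZVP//B3LYP-D3(BJ)/def2-SVP in the gas phase.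

The treatment of low modes after Grimme gives each vibration an entropy between that of a harmonic oscillator and that of a free rotor, closer to the rotor the softer the vibration, while zero-point energy and enthalpy stay harmonic. This treatment yields a barrier that comes to 21.1 kcal/mol above the separated molecules, in free energy (low modes after Grimme, 1 atm) at ωB97M-V/def2-TZVP//B3LYP-D3(BJ)/def2-SVP in the gas phase. A change of standard state gives a barrier that comes to 18.7 kcal/mol above the separated molecules, in free energy (harmonic, 1 M) at ωB97M-V/def2-TZVP//B3LYP-D3(BJ)/def2-SVP in the gas phase. With the low modes treated after Grimme, the same change gives a barrier that comes to 19.2 kcal/mol above the separated molecules, in free energy (low modes after Grimme, 1 M) at ωB97M-V/def2-TZVP//B3LYP-D3(BJ)/def2-SVP in the gas phase.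

The count can also start from the complex that the two molecules form. From this zero the step has a barrier that comes to 11.4 kcal/mol above the complex of the two partners, in electronic energy at ωB97M-V/def2-TZVP//B3LYP-D3(BJ)/def2-SVP in the gas phase. Counted from the complex of the two partners the barrier in electronic energy at B3LYP-D3(BJ)/def2-SVP in the gas phase is 5.1 kcal/mol higher than counted from the separated molecules. One caution: in a basis of this size each partner borrows the other's basis functions once the two are close, which lowers the complex and the transition state by a few kcal/mol against the separated molecules (basis-set superposition). The same zero, with the low modes after Grimme, gives a barrier that comes to 14.1 kcal/mol above the complex of the two partners, in free energy (low modes after Grimme, 1 atm) at ωB97M-V/def2-TZVP//B3LYP-D3(BJ)/def2-SVP in the gas phase.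

The path then leads to the ring. The blind forecast of -62.0 kcal/mol for the reaction energy in electronic energy between the separate, relaxed molecules of the two sides at ωB97M-V/def2-TZVP//B3LYP-D3(BJ)/def2-SVP in the gas phase turned out 27.6 kcal/mol too high. The two sides differ by a -89.6 kcal/mol reaction energy between the separate, relaxed molecules of the two sides, in electronic energy at ωB97M-V/def2-TZVP//B3LYP-D3(BJ)/def2-SVP in the gas phase. The path itself has a -86.2 kcal/mol reaction energy between the minima at the two ends of the path, in electronic energy at ωB97M-V/def2-TZVP//B3LYP-D3(BJ)/def2-SVP in the gas phase. The step also shows a -79.0 kcal/mol reaction energy between the minima at the two ends of the path, in electronic energy at B3LYP-D3(BJ)/def2-SVP in the gas phase.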